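Notes on one step, groups first. As drawn: `c1cc(c(OCc2ccc3no[n+](c3c2)[O-])cc1)/[CH:7]=[NH+:4]/c1ccc(cc1)OC.[nH:6]1[c:3]([cH:2]cc1)C.c1ccccc1OP(Oc1ccccc1)([O-])=O>>c1cc(OC)ccc1[NH:4][C@@H:7](c1c(cccc1)OCc1ccc2no[n+](c2c1)[O-])[C@@H:2]1C=C[NH+:6]=[C:3]1C.c1c(OP(=O)(Oc2ccccc2)[O-])cccc1`.

The drawing shows an addition of an indole or pyrrole to an iminium ion, with a phosphate beside both.

In the substrate, C7 carries one hydrogen and a benzene ring, and the ring carbon next to the point of attachment bears an ether oxygen. N4 carries one hydrogen and a benzene ring with a methoxy group opposite N4. The formal positive charge stands on N4. In the pyrrole, C3 bears the methyl group and is bonded to C2 and N6. C2 carries one hydrogen, and so does N6. The diphenyl phosphate is drawn the same on both sides, and none of its atoms has a label.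

One bond forms, C7-C2, and none breaks as drawn. N4-C7 becomes single, and so does C2-C3. C3-N6 turns into a double bond, and in the product the formal positive charge stands on N6.

How long is C7-C2 at the saddle point, and what bond orders do the changing bonds carry there? A note for reading these: GFN2-xTB supplied the Wiberg bond orders.

In the reactants, C7 and C2 are unbonded. The transition state has C7-C2 at 1.89 Å at the saddle point, with a C7-C2 bond order of 0.51. Three bonds whose order changes show an N4-C7 bond order of 1.26, a C2-C3 bond order of 1.18 and a C3-N6 bond order of 1.46. The product has a C7-C2 separation of 1.60 Å at the product end.

How large is the barrier, and where does the step finish? For the energies, barriers start from the minimum at the start of the path, in gas-phase electronic energy, unless noted; in that minimum the molecules lie together as a single complex. Coordinates and energies rest on OrbMol v2, a neural network potential. The calculation shows a barrier of 13.8 kcal/mol. The same calculation puts the step at a reaction energy of 10.8 kcal/mol between the minima at either end, with the products still together as an ion pair. One starting conformer lies behind the barrier. The potential imitates ωB97M-V with def2-TZVPD. The energy of the saddle point was raised by four tenths of a kcal/mol, to match DFT on related steps.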